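On the left of `C[N+:6]([B-:3](F)(F)[CH2:9][C:4](c1ccccc1F)=[CH2:2])=[CH2:8]>>C[N:6]([B:3](F)F)[CH2:8][CH2:2][C:4](c1ccccc1F)=[CH2:9]`, B3 carries two fluorine atoms, the nitrogen N6 and the methylene C9. N6 bears a methyl group and is double-bonded to the methylene end C8. The positive formal charge stands on N6 and the negative one on B3. C9 is joined to C4, which holds an ortho-fluorophenyl ring and the terminal methylene C2. The chain runs C2, C4, C9, B3, N6, C8, which puts the two methylene ends C2 and C8 at its two tips.

As drawn, from left to right, this step is a transfer of the allyl group from boron to the imine carbon within the adduct of an allylborane with an imine, over a ring of six, giving an aminoborane.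

Comparing the two sides, C2-C8 forms and C9-B3 breaks. C4-C9 rises to a double bond, C2-C4 drops to a single bond, and N6-C8 drops to a single bond. B3-N6 is drawn single on both sides. The fluorine atoms on boron and the aryl ring stay in place as drawn.

What is open? How far apart are C2 and C8 at the saddle point, and how long is C9-B3 there? Where does that point lie between the two ends? How high is the climb, and where does the step finish?

The optimised saddle point has the six reacting atoms in a ring, a boat, with lengths of 2.08 Å for C2-C8 and 1.86 Å for C9-B3 at the transition state. For scale, the calculation has C2-C8 at 1.55 Å at the product end of the path and C9-B3 at 1.63 Å at the reactant end of the path.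

Charges are IAO charges and bond orders are Wiberg bond orders in the IAO basis, at B3LYP-D3(BJ)/def2-SVP. C2-C8 stands at 47% of its change in bond order at the transition state, and C9-B3 stands at 35% of its change in bond order. Around these two bonds stand a C4-C9 bond order of 1.29, a C2-C4 bond order of 1.41 and an N6-C8 bond order of 1.39. The link between boron and nitrogen shows a B3-N6 bond order of 0.88. On average the two forming and breaking bonds stand at 41% of their change in bond order, with a synchronicity of 0.86 at the transition state.

Where does that leave the saddle point? This is a central transition state, and the path has a single stage.

What about charge on the two carbons that join? Here the calculation has C8 with a charge of -0.04 e at the reactant end of the path and C2 with a charge of -0.31 e. Next come C8 with a charge of -0.10 e at the transition state and C2 with a charge of -0.31 e.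

Now the energies. The setting, unless another is named: enthalpy, ωB97M-V/def2-TZVP//B3LYP-D3(BJ)/def2-SVP, the gas phase, with a barrier measured from the minimum at the reactant end of the path. For the climb, the calculation gives a barrier of 16.3 kcal/mol at ωB97M-V/def2-TZVP//B3LYP-D3(BJ)/def2-SVP in the gas phase, in enthalpy, above the minimum at the reactant end of the path.

What does a surrounding solvent do to that climb? Going from the gas phase to the SMD (solvation model based on density) continuum model of acetonitrile at B3LYP-D3(BJ)/def2-SVP, in electronic energy, raises the barrier, counted from the reactant at its lowest located minimum, by 3.1 kcal/mol. Going from the gas phase to the SMD (solvation model based on density) continuum model of toluene at B3LYP-D3(BJ)/def2-SVP, in electronic energy, raises the barrier, counted from the reactant at its lowest located minimum, by 1.3 kcal/mol.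

Where does the step finish? The aminoborane on the right comes out with a reaction energy of -18.4 kcal/mol at ωB97M-V/def2-TZVP//B3LYP-D3(BJ)/def2-SVP in the gas phase, in enthalpy, between the minima at the two ends of the path.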